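Student: When someone quotes "the barrier" of this cycloaddition, which number do they mean?

Tutor: Let us look at the molecules before any number. The diene is `Cl[c:1]1o[cH:8][cH:9][cH:3]1`, a five-membered ring with one oxygen; C1 carries a chlorine and C8 carries a hydrogen, and both are bonded to the ring oxygen. The other partner is `F[B-](F)(F)/[O+]=C/[CH:7]=[CH:6]/C(F)(F)F`. Its alkene carbon C7 sits next to the aldehyde carbon, whose oxygen is bound to a trifluoroborate unit, and C6 bears the trifluoromethyl group. In the step C1-C7 forms and C8-C6 forms, so a bicycle with an oxygen bridge results, `F[B-](F)(F)/[O+]=C/[C@@H]1[C@@H](C(F)(F)F)[C@H]2C=C[C@]1(Cl)O2`. The reacting atoms form a ring of six atoms at the saddle point, and the path treated is exo, boron anti, with the aldehyde carbonyl group s-trans to the reacting double bond beside it.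

What would one say from the structures alone? The forecaster reasoned that boron on the carbonyl oxygen and the trifluoromethyl group should both make the alkene a very good acceptor. It reasoned that the furan should be a willing donor but a reluctant diene. The forecaster expected the exo, boron-anti arrangement to be accessible, and it expected an easily crossed barrier. For the reaction energy the forecaster thought that the furan and the conjugated aldehyde would both give up stabilisation, while two new sigma bonds would pay for that, so the step should release a middling amount of energy.

Now the convention: the level is ωB97M-V/def2-TZVP//B3LYP-D3(BJ)/def2-SVP in the gas phase and the energies are given in electronic energy, unless something else is named; a barrier is counted from the separated molecules. On that footing the saddle point has a barrier in electronic energy above the separated molecules at ωB97M-V/def2-TZVP//B3LYP-D3(BJ)/def2-SVP in the gas phase that comes to 5.6 kcal/mol. On the height, the blind forecast of 8.0 kcal/mol for the barrier in electronic energy above the separated molecules at ωB97M-V/def2-TZVP//B3LYP-D3(BJ)/def2-SVP in the gas phase lies 2.4 kcal/mol over the calculated value. The product side lies at a reaction energy in electronic energy between the separate, relaxed molecules of the two sides at ωB97M-V/def2-TZVP//B3LYP-D3(BJ)/def2-SVP in the gas phase that comes to -17.4 kcal/mol. The blind forecast of -13.0 kcal/mol for the reaction energy in electronic energy between the separate, relaxed molecules of the two sides at ωB97M-V/def2-TZVP//B3LYP-D3(BJ)/def2-SVP in the gas phase lies 4.4 kcal/mol over the calculated value.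

Next, change the kind of energy and keep everything else. With vibrations included, going from electronic energy to electronic energy with zero-point energy at B3LYP-D3(BJ)/def2-SVP in the gas phase raises the barrier, counted from the separated molecules, by 1.5 kcal/mol. One step on, going from electronic energy to enthalpy at B3LYP-D3(BJ)/def2-SVP in the gas phase moves the barrier, counted from the separated molecules, by 0.7 kcal/mol, which counts as about the same. Then, going from electronic energy to free energy (harmonic, 1 atm) at B3LYP-D3(BJ)/def2-SVP in the gas phase raises the barrier, counted from the separated molecules, by 16.2 kcal/mol. The treatment after Grimme lets the entropy of each vibration lie between that of a harmonic oscillator and that of a free rotor, closer to the rotor the softer the vibration, while zero-point energy and enthalpy stay harmonic. With it the calculation arrives at a barrier in free energy (low modes after Grimme, 1 atm) above the separated molecules at ωB97M-V/def2-TZVP//B3LYP-D3(BJ)/def2-SVP in the gas phase that comes to 22.2 kcal/mol. Changing the standard state leaves a barrier in free energy (low modes after Grimme, 1 M) above the separated molecules at ωB97M-V/def2-TZVP//B3LYP-D3(BJ)/def2-SVP in the gas phase that comes to 20.3 kcal/mol.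

Finally, the starting point of the count. The two partners form a complex, and from there the same saddle point shows a barrier in electronic energy above the complex of the two partners at ωB97M-V/def2-TZVP//B3LYP-D3(BJ)/def2-SVP in the gas phase that comes to 12.6 kcal/mol. At the level of the geometry, counted from the complex of the two partners the barrier in electronic energy at B3LYP-D3(BJ)/def2-SVP in the gas phase is 10.9 kcal/mol higher than counted from the separated molecules. One caution: in a basis of this size each partner borrows the other's basis functions once the two are close, which lowers the complex and the transition state by a few kcal/mol against the separated molecules (basis-set superposition).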